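I begin with the drawing: `c1ccc([SiH2:6][CH2:5][C:3]#[N:7])cc1>>c1ccc([SiH2:6][N:7]=[C:3]=[CH2:5])cc1`.

As drawn, from left to right, this step is a 1,3 shift of silicon from carbon to nitrogen in alpha-silyl nitriles.

At first sight the forecaster pictured silicon bridging C5 and N7 in one cyclic arrangement. The forecaster judged the product to be less stable than the reactant. It reasoned that a nitrile triple bond plus a silicon-carbon bond should be a stronger combination than a cumulated chain plus a silicon-nitrogen bond. The forecaster inferred that the step should be uphill. From that it concluded that the transition state should lie past the midpoint and look like the product. To the forecaster the silicon-nitrogen bond would be substantially formed at that point, and the silicon-carbon bond would be well stretched. The forecaster expected the breaking bond to stand noticeably beyond a normal single bond. It expected the forming bond to stand only modestly beyond its final value. The forecaster reasoned that the cyclic arrangement and the bending of the nitrile would raise the barrier.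

Now I read the drawing for myself and commit to it. Silicon carries a phenyl group and two hydrogens. In the reactant it sits on the methylene carbon C5. C5 is joined to C3, and C3 is triply bonded to N7. In the product silicon sits on N7, and the chain of N7, C3 and C5 is cumulated. So Si6-C5 breaks and Si6-N7 forms. C5-C3 rises to a double bond. C3-N7 drops to a double bond. That much needs no computer.

I go to the saddle point next, geometry before energy. The calculation locates it with a single imaginary frequency of 415i cm-1. Si6-N7 makes up 55% of the stretching of the two forming and breaking bonds in the imaginary mode, and Si6-C5 makes up 45% of the stretching of the two forming and breaking bonds in the imaginary mode. The path has a single stage.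

I take the breaking bond now. The optimised structures have Si6-C5 at 1.92 Å at the reactant end of the path and Si6-C5 at 2.48 Å at the transition state. The forecast of 2.25 Å for Si6-C5 turned out 0.23 Å too short.

On to the forming bond. The computed path has Si6-N7 at 1.76 Å at the product end of the path and Si6-N7 at 2.19 Å at the transition state. The forecast of 2.05 Å for Si6-N7 turned out 0.14 Å too short, which counts as a hit.

Distances are settled, so I move to bonding. How far have the two bonds come? I fix the terms before I use them. Bond orders are Wiberg bond orders in the IAO basis and charges are IAO charges, at B3LYP-D3(BJ)/def2-SVP. The saddle point shows Si6-N7 with a bond order of 0.24 at the transition state and Si6-C5 with a bond order of 0.24. Si6-N7 has made 27% of its change in bond order, and Si6-C5 has made 74% of its change in bond order. On average the two forming and breaking bonds stand at 50% of their change in bond order. The blind forecast that the transition state would be late does not hold: this is a central transition state. At the transition state, Si6-N7 is less advanced than Si6-C5, and the structure has a synchronicity of 0.53 at the transition state.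

Next come the two bonds of the chain. I note C5-C3 with a bond order of 1.36 at the transition state and C3-N7 with a bond order of 2.29.

Then the charges, atom by atom, each beside its start. The calculation pairs Si6 with a charge of 0.80 e at the reactant end of the path with Si6 with a charge of 0.96 e at the transition state. At the nitrogen end I read N7 with a charge of -0.25 e at the reactant end of the path and N7 with a charge of -0.39 e at the transition state. At the carbon end I read C5 with a charge of -0.55 e at the reactant end of the path and C5 with a charge of -0.52 e at the transition state.

Only the energies remain, and I need their terms too. The level is ωB97M-V/def2-TZVP//B3LYP-D3(BJ)/def2-SVP in the gas phase, the energies are given in electronic energy and a barrier is counted from the minimum at the reactant end of the path, unless something else is named. The two ends of the step come apart by a 10.4 kcal/mol reaction energy at ωB97M-V/def2-TZVP//B3LYP-D3(BJ)/def2-SVP in the gas phase, in electronic energy, between the minima at the two ends of the path.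

Now the height of the barrier, the last question I have. The barrier in electronic energy above the minimum at the reactant end of the path in the gas phase, always with the saddle point and the minima on both sides as optimised at B3LYP-D3(BJ)/def2-SVP, comes to 54.8 kcal/mol at B3LYP-D3(BJ)/def2-SVP, 53.7 kcal/mol at B3LYP-D3(BJ)/6-31G(d), 53.8 kcal/mol at M06-2X/6-311+G(d,p), 50.1 kcal/mol at PBE0-D3(BJ)/def2-TZVP and 52.0 kcal/mol at ωB97M-V/def2-TZVP. The blind forecast of 36.0 kcal/mol for the barrier in electronic energy above the minimum at the reactant end of the path at ωB97M-V/def2-TZVP//B3LYP-D3(BJ)/def2-SVP in the gas phase turned out 16.0 kcal/mol too low.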